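The reactant `[CH2:7]=[CH:6]/[CH:5]=[CH:2]\[CH2:3]F` carries a fluorine on C3, a saturated carbon that also holds the hydrogen H3. C3 is attached to C2, one end of the four-carbon diene made up of C2, C5, C6 and C7. The C2-C5 double bond is drawn cis, and C7 is an unsubstituted methylene end. In the product `[CH3:7]/[CH:6]=[CH:5]\[CH:2]=[CH:3]/F` the former H3 sits on C7, which has become a methyl group, and the fluorine stands on a doubly bonded C3. Two bonds to hydrogen are involved: H3-C3 breaks and H3-C7 forms. In the carbon chain C3-C2 rises to a double bond and C5-C6 rises to a double bond. C2-C5 drops to a single bond, and C6-C7 drops to a single bond. The atoms H3, C3, C2, C5, C6 and C7 make up a cycle of six through which the hydrogen is handed over.

From the structures the forecaster expected a pericyclic hydrogen shift through a single saddle point with no plateau on the way. The forecaster reasoned that the migrating hydrogen would be shared between the two terminal carbons at the saddle point, so that neither bond change would clearly precede the other. The forecaster thought that the fluorine on C3 would break the symmetry of the two ends, but it reasoned that this would not be enough to move the transition state away from the middle. The forecaster argued that the cyclic arrangement and the sharing of the hydrogen would be costly, and it expected the fluorine to add a small penalty to the barrier.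

Two conventions are needed to follow the hydrogen along the path. On the energies, what follows is electronic energy at B3LYP-D3(BJ)/def2-SVP in the gas phase wherever nothing else is named, with each barrier counted from the minimum at the reactant end of the path. On the bonds, by bond order is meant the Wiberg bond order in the IAO basis, by charge the IAO charge.

The place to look at the reactant end is the distance from H3 to each of its two carbon partners. The calculation gives that at 2% of the stretch of the path in which the bonds change the electronic energy at B3LYP-D3(BJ)/def2-SVP in the gas phase is 13.2 kcal/mol above the minimum at the reactant end of the path, with H3-C7 at 2.02 Å (bond order 0.05), H3-C3 at 1.11 Å (0.88).

What does the top of the path cost? The calculation gives a barrier of 32.7 kcal/mol in electronic energy above the minimum at the reactant end of the path at B3LYP-D3(BJ)/def2-SVP in the gas phase. On the same geometry it gives a barrier of 36.8 kcal/mol in electronic energy above the minimum at the reactant end of the path at ωB97M-V/def2-TZVP//B3LYP-D3(BJ)/def2-SVP in the gas phase. As for the height, the blind forecast of 35.0 kcal/mol for the barrier in electronic energy above the minimum at the reactant end of the path at B3LYP-D3(BJ)/def2-SVP in the gas phase came out 2.3 kcal/mol too high. Where does the saddle point lie? By the calculation, the transition state lies at 49% of the stretch of the path in which the bonds change. On its position, the blind forecast that the transition state would be central holds: judged by how far the bond changes have come, the transition state is central. On the sequence of the two bonds to hydrogen, the forecast that the two bonds would change together along the path is left without a verdict here.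

Beyond the saddle point the same two distances are the thing to watch, now with H3 on the side of C7. The calculation gives that at 91% of the stretch of the path in which the bonds change the electronic energy at B3LYP-D3(BJ)/def2-SVP in the gas phase is 14.8 kcal/mol above the minimum at the reactant end of the path, with H3-C7 at 1.11 Å (bond order 0.89), H3-C3 at 1.98 Å (0.06). On the shape of the path, the blind forecast that the path would run in one stage holds: the path runs in one stage.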